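Student: People quote different numbers for one barrier, so what does "the barrier" of this step actually mean?

Tutor: Start with the bonds, in the step as drawn: `C[C:1]#[N+:7][CH2-:6].C[C:5]#[C:3]CC#N>>C[C:1]1=[N:7][CH2:6][C:5](C)=[C:3]1CC#N`. C1-C3 forms and C6-C5 forms, and both new bonds join carbon to carbon. C3-C5 and C1-N7 are each drawn triple on the left and double on the right. No bond is drawn as breaking. C1 and C5 each carry a methyl group, and C3 bears the chain that ends in the cyano group. The product holds a five-membered ring with one nitrogen in it.

As drawn, from left to right, this step is a 1,3-dipolar cycloaddition of a nitrile ylide to an alkyne.

There is one saddle point on this path, and several questions about its height. From where do we count? How far does the level of theory move the value? And what does a surrounding medium do to it?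

We need a convention before any value can stand: unless something else is named, barriers are counted from the separated molecules and given in electronic energy, in the gas phase, at ωB97M-V/def2-TZVP//B3LYP-D3(BJ)/def2-SVP. On that footing, the calculation gives a 7.3 kcal/mol barrier at ωB97M-V/def2-TZVP//B3LYP-D3(BJ)/def2-SVP in the gas phase, in electronic energy, above the separated molecules.

Now the starting point. The two partners can gather into a complex, the minimum at the reactant end of the path, and that minimum is a zero of its own. Move the zero there, and the same saddle point carries a 12.7 kcal/mol barrier at ωB97M-V/def2-TZVP//B3LYP-D3(BJ)/def2-SVP in the gas phase, in electronic energy, above the complex of the two partners.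

The two zeros can also be compared at the level of the geometries. Counted from the complex of the two partners the barrier in electronic energy at B3LYP-D3(BJ)/def2-SVP in the gas phase is 6.9 kcal/mol higher than counted from the separated molecules. Keep basis-set superposition in mind: with a double-zeta basis, partners that sit close use each other's basis functions, so the complex and the saddle point both come out a few kcal/mol too low relative to the separated molecules.

Next comes the level of theory, with the structures held fixed. On the geometries optimised at B3LYP-D3(BJ)/def2-SVP, the saddle point's and those of the minima on both sides, the barrier in electronic energy above the separated molecules in the gas phase comes to 4.5 kcal/mol at B3LYP-D3(BJ)/def2-SVP, 7.6 kcal/mol at M06-2X/def2-TZVP, 3.6 kcal/mol at PBE0-D3(BJ)/def2-SVP, 8.8 kcal/mol at ωB97X-D/def2-TZVP and 7.3 kcal/mol at ωB97M-V/def2-TZVP.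

Take the other levels one at a time, each against the level of the geometries. Set against B3LYP-D3(BJ)/def2-SVP, M06-2X/def2-TZVP//B3LYP-D3(BJ)/def2-SVP raises the barrier, counted from the separated molecules, by 3.1 kcal/mol; both barriers are in electronic energy in the gas phase. Next, set against B3LYP-D3(BJ)/def2-SVP, PBE0-D3(BJ)/def2-SVP//B3LYP-D3(BJ)/def2-SVP moves the barrier, counted from the separated molecules, by 0.9 kcal/mol: the two values count as about the same; both barriers are in electronic energy in the gas phase. Then, set against B3LYP-D3(BJ)/def2-SVP, ωB97X-D/def2-TZVP//B3LYP-D3(BJ)/def2-SVP raises the barrier, counted from the separated molecules, by 4.3 kcal/mol; both barriers are in electronic energy in the gas phase.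

The medium comes in four continuum treatments, two for each solvent. Begin with the first solvent. Going from the gas phase to a conductor-like polarizable continuum model of toluene at B3LYP-D3(BJ)/def2-SVP, in electronic energy, raises the barrier, counted from the separated molecules, by 1.6 kcal/mol. Its second treatment reads differently: going from the gas phase to the SMD (solvation model based on density) continuum model of toluene at B3LYP-D3(BJ)/def2-SVP, in electronic energy, raises the barrier, counted from the separated molecules, by 2.4 kcal/mol. Turn to the other solvent. Going from the gas phase to a conductor-like polarizable continuum model of acetonitrile at B3LYP-D3(BJ)/def2-SVP, in electronic energy, raises the barrier, counted from the separated molecules, by 2.9 kcal/mol. Its second treatment completes the set: going from the gas phase to the SMD (solvation model based on density) continuum model of acetonitrile at B3LYP-D3(BJ)/def2-SVP, in electronic energy, raises the barrier, counted from the separated molecules, by 3.4 kcal/mol.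

And where does the step lead? The path ends with a reaction energy of -86.9 kcal/mol at B3LYP-D3(BJ)/def2-SVP in the gas phase, in electronic energy, between the minima at the two ends of the path. The step has a reaction energy of -92.3 kcal/mol at ωB97M-V/def2-TZVP//B3LYP-D3(BJ)/def2-SVP in the gas phase, in electronic energy, between the minima at the two ends of the path.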